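`C=[C:7]([C:3](N)=O)/[C:5](N)=[CH:2]\O`

The forecaster thought first of a single migration: the carboxamide carbon C3 would leave C7 and settle on C2, with nothing else in the group disturbed. The drawn structures show the job plainly. The reactant `C=[C:7]([C:3](N)=O)/[C:5](N)=[CH:2]\O` carries the amide carbon C3 on C7, next to C5 with its amino group, and C5 is doubly bonded to C2, the carbon that bears the hydroxyl group. In the product `C=[C:7]=[C:5](N)[CH:2](O)[C:3](N)=O` the bond C3-C2 forms and C3-C7 breaks. C5-C2 drops to a single bond and C5-C7 rises to a double bond, so C7 ends up as the middle carbon of an allene. The four reacting atoms C3, C7, C5 and C2 must close up into a ring of four atoms on the way.

The forecaster reasoned that a carbonyl carbon should migrate with some help from its own pi system, which would make the shift cheaper than that of a saturated carbon. It reasoned as well that nothing pushes from behind and that no ring opens to pay for the move, so the barrier was expected to stay large. The amino and hydroxyl groups, in the forecaster's view, would not change that cost dramatically. On the energy balance the forecaster argued that a conjugated diene should be worth more than an allene with an isolated carbonyl, so the step was expected to cost energy. From that the forecaster inferred a late transition state. It pictured C3 closer to C2 than to C7 at the saddle, with the breaking bond expected to be stretched well past a normal single bond.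

Now to the optimised structures, starting with the geometry. The bond that has to go starts out ordinary, with C3-C7 at 1.51 Å at the reactant end of the path. At the saddle point the calculation finds C3-C7 at 1.81 Å at the transition state. On this distance, the forecast of 2.15 Å for C3-C7 came out 0.34 Å too long. The new bond comes next: the same structure has C3-C2 at 1.76 Å, on its way to C3-C2 at 1.54 Å at the product end of the path. The blind forecast of 1.95 Å for C3-C2 at the transition state came out 0.19 Å too long. The saddle point itself is a proper one, with a single imaginary frequency of 672i cm-1, and the motion along that mode involves both bonds: C3-C2 makes up 47% of the stretching of the two forming and breaking bonds in the imaginary mode.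

How far has each bond come at that point? A word on the bookkeeping is needed here: charges are IAO charges and bond orders are Wiberg bond orders in the IAO basis, at B3LYP-D3(BJ)/def2-SVP. By that measure C3-C2 stands at 71% of its change in bond order at the transition state, while C3-C7 stands at 40% of its change in bond order. Counting both, on average the two forming and breaking bonds stand at 55% of their change in bond order. As to where the saddle sits along the path, the blind forecast that the transition state would be late does not hold: the saddle point is central. The two bonds of the carbon backbone are also caught in between, with a C5-C7 bond order of 1.13 at the transition state and a C5-C2 bond order of 1.03. The migrating carbon carries a charge of 0.43 e on C3 at the reactant end of the path and a charge of 0.38 e on C3 at the transition state.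

What remains is the cost of all this. For what follows, energies are given in electronic energy at ωB97M-V/def2-TZVP//B3LYP-D3(BJ)/def2-SVP in the gas phase, unless something else is named, and a barrier is counted from the minimum at the reactant end of the path. Between the two ends, the computed profile shows a reaction energy in electronic energy between the minima at the two ends of the path at ωB97M-V/def2-TZVP//B3LYP-D3(BJ)/def2-SVP in the gas phase that comes to 6.3 kcal/mol. For the climb itself three functionals were tried on one set of structures. The geometry level yields a 74.7 kcal/mol barrier in electronic energy above the minimum at the reactant end of the path at B3LYP-D3(BJ)/def2-SVP in the gas phase. A second functional returns a 72.2 kcal/mol barrier in electronic energy above the minimum at the reactant end of the path at M06-2X/def2-TZVP//B3LYP-D3(BJ)/def2-SVP in the gas phase. The third one puts a 70.7 kcal/mol barrier in electronic energy above the minimum at the reactant end of the path at ωB97M-V/def2-TZVP//B3LYP-D3(BJ)/def2-SVP in the gas phase in front of this shift. Set against that number, the blind forecast of 40.0 kcal/mol for the barrier in electronic energy above the minimum at the reactant end of the path at ωB97M-V/def2-TZVP//B3LYP-D3(BJ)/def2-SVP in the gas phase came out 30.7 kcal/mol too low.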